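What the forecaster could see in this case were the structures, the bonds that change, the level, the medium and the question asked; the numbers of the calculation stayed out of its view. The step as drawn is `C[S:9]Cc1ccc(F)cc1.C=C[CH2:8][Br:1]>>C=C[CH2:8][S@@+:9](C)Cc1ccc(F)cc1.[Br-:1]`. The step drawn here, read from left to right, is a bimolecular alkylation of a sulfide by an alkyl halide to a sulfonium salt. Partner A is `C[S:9]Cc1ccc(F)cc1`, which bears S9, and partner B is `C=C[CH2:8][Br:1]`, which bears Br1 and C8.

S9 carries a methyl group and a benzyl group whose ring has a fluorine para to the benzylic carbon. C8 is the methylene carbon that joins the vinyl group to Br1. S9-C8 forms and C8-Br1 breaks in the same step. The product side shows S9 with three carbon substituents and a formal positive charge, and bromide as a separate anion.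

The forecaster pictured the sulfur lone pair attacking C8 from the back side. It reasoned that a neutral sulfur attacking a neutral halide would generate separated charges. The vinyl group next to C8 should conjugate with the p orbital developing at C8 in the transition state, and this should help the barrier. Bromide should be a good leaving group and a soft match for the sulfur. The para fluorine was expected to dull the sulfur slightly, with a small effect on the barrier. The forecaster assumed a shallow complex of the two partners as the starting point. The forecaster inferred a figure for the barrier above that complex from these points.

For the geometry, the forecaster expected C8-Br1 to be stretched well beyond its normal length. It reasoned that S9-C8 would still be long because sulfur has the larger covalent radius, which is true in comparison with carbon but not with bromine. It guessed a length for each bond. It pictured charge separation as only partly developed and the two bonds as evenly advanced. It concluded that the transition state would be central.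

In the calculation, the path runs in one stage. The optimised structures have a C8-Br1 distance of 2.01 Å at the reactant end of the path and a C8-Br1 distance of 2.62 Å at the transition state. The forecast of 2.50 Å for C8-Br1 is 0.12 Å shorter than the calculated value and counts as a hit. For the forming bond, the saddle point has an S9-C8 distance of 2.64 Å. The forecast of 2.45 Å for S9-C8 is 0.19 Å shorter than the calculated value. Toward the sulfonium salt, the path ends with an S9-C8 distance of 1.85 Å at the product end of the path.

The charges are IAO charges and the bond orders are of Wiberg's kind, in the IAO basis, at B3LYP-D3(BJ)/ma-def2-SVP (with p functions on hydrogen). How far have the two bonds come? The saddle point carries a bond order of 0.29 for S9-C8 at the transition state and a bond order of 0.37 for C8-Br1. Expressed as progress, S9-C8 has made 31% of its change in bond order, and C8-Br1 has made 61% of its change in bond order. On average the two forming and breaking bonds stand at 46% of their change in bond order. The blind forecast that the transition state would be central holds: the transition state is central. Between the two bonds, C8-Br1 is further along than S9-C8 at the transition state. The two bonds are thus less evenly advanced than the forecaster pictured.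

The atoms at the reacting centre can be read the same way. The bromine appears as Br1 with a charge of -0.14 e at the reactant end of the path and Br1 with a charge of -0.67 e at the transition state. For the sulfur, the pair is S9 with a charge of 0.03 e at the reactant end of the path and S9 with a charge of 0.24 e at the transition state. Counted over whole molecules, partner A has given up 0.28 e of charge at the transition state, and partner B has taken up 0.28 e of charge at the transition state.

What remains is the height of the step. Unless something else is named, an energy here is an electronic energy at ωB97M-V/def2-TZVP on geometries from B3LYP-D3(BJ)/ma-def2-SVP (with p functions on hydrogen) in a conductor-like polarizable continuum model of acetonitrile, and a barrier is counted from the complex of the two partners; the geometries were optimised in that medium too. The electronic distortion energy of partner B at B3LYP-D3(BJ)/ma-def2-SVP (with p functions on hydrogen) in a conductor-like polarizable continuum model of acetonitrile, 15.7 kcal/mol, is larger than that of partner A, 0.1 kcal/mol. Set against this distortion stands an electronic interaction energy of -10.2 kcal/mol between the two distorted partners at the transition state at B3LYP-D3(BJ)/ma-def2-SVP (with p functions on hydrogen) in a conductor-like polarizable continuum model of acetonitrile. For the step as a whole, the calculation arrives at a reaction energy in electronic energy between the minima at the two ends of the path at ωB97M-V/def2-TZVP//B3LYP-D3(BJ)/ma-def2-SVP (with p functions on hydrogen) in a conductor-like polarizable continuum model of acetonitrile that comes to -10.6 kcal/mol. Two barriers describe the step. The first figure is a 5.7 kcal/mol barrier in electronic energy above the separated molecules at B3LYP-D3(BJ)/ma-def2-SVP (with p functions on hydrogen) in a conductor-like polarizable continuum model of acetonitrile. The main figure is a 17.4 kcal/mol barrier in electronic energy above the complex of the two partners at ωB97M-V/def2-TZVP//B3LYP-D3(BJ)/ma-def2-SVP (with p functions on hydrogen) in a conductor-like polarizable continuum model of acetonitrile. The blind forecast of 18.0 kcal/mol for the barrier in electronic energy above the complex of the two partners at ωB97M-V/def2-TZVP//B3LYP-D3(BJ)/ma-def2-SVP (with p functions on hydrogen) in a conductor-like polarizable continuum model of acetonitrile lies 0.6 kcal/mol over the calculated value and counts as a hit.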